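`C=C/C=C/[c:2]1o[cH:1][cH:5][cH:9]1.C=C[CH:8]=[O:3]`

Two bonds have to be made here: C2-C8 forms and C1-O3 forms. No bond of the drawn structures breaks outright. The partners are the furan `C=C/C=C/[c:2]1[cH:9][cH:5][cH:1]o1`, which carries a butadienyl chain on C2, and the aldehyde `C=CC=O`. With labels the whole step is `C=C/C=C/[c:2]1o[cH:1][cH:5][cH:9]1.C=C[CH:8]=[O:3]>>C=C/C=C/[C@:2]12O[C@H:1]([CH:5]=[CH:9]1)[O:3][C@H:8]2C=C`.

Reading the drawings, the furan offers the four carbons C2, C9, C5 and C1, and the aldehyde offers its carbonyl group, C8 and O3. C2-C9 drops to a single bond and C5-C1 drops to a single bond. C9-C5 rises to a double bond. C8-O3 drops to a single bond. The product `C=C/C=C/[C@:2]12[CH:9]=[CH:5][C@H:1]([O:3][C@H:8]1C=C)O2` is a bicycle in which the old furan oxygen bridges C2 and C1, and the vinyl group stays on C8. At the saddle point the reacting atoms form a ring of six atoms, and the approach is exo. That saddle point and the minima on both sides of it were optimised at B3LYP-D3(BJ)/def2-SVP in the gas phase; every other level is a single point on those geometries.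

What does a chemist who reads one barrier for this step need to ask? How high is the climb, and what does the number do when the level is changed?

A word on conventions comes before any energy: barriers are counted from the separated molecules; unless something else is named they are given in electronic energy, in the gas phase, at B3LYP-D3(BJ)/def2-SVP.

The shifts are told next, and the barriers themselves after them. In electronic energy in the gas phase, the change from B3LYP-D3(BJ)/def2-SVP to M06-2X/6-31G(d)//B3LYP-D3(BJ)/def2-SVP lowers the barrier, counted from the separated molecules, by 1.8 kcal/mol. In electronic energy in the gas phase, the change from B3LYP-D3(BJ)/def2-SVP to M06-2X/6-311+G(d,p)//B3LYP-D3(BJ)/def2-SVP moves the barrier, counted from the separated molecules, by 0.2 kcal/mol, which counts as about the same.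

Now the barriers. At the geometry's own level the calculation gives a barrier of 27.9 kcal/mol in electronic energy above the separated molecules at B3LYP-D3(BJ)/def2-SVP in the gas phase. The single points then yield a barrier of 26.1 kcal/mol in electronic energy above the separated molecules at M06-2X/6-31G(d)//B3LYP-D3(BJ)/def2-SVP in the gas phase. The remaining level has a barrier of 28.2 kcal/mol in electronic energy above the separated molecules at M06-2X/6-311+G(d,p)//B3LYP-D3(BJ)/def2-SVP in the gas phase.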